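`C[C:7](C)=[S+:4][O-:5].C[C:2]#[C:8]c1cccc(Cl)c1`

Two methyl groups sit on C7, one methyl group on C2 and a chlorophenyl ring on C8 in the step `C[C:7](C)=[S+:4][O-:5].C[C:2]#[C:8]c1cccc(Cl)c1>>C[C:7]1(C)[S:4][O:5][C:8](c2cccc(Cl)c2)=[C:2]1C`. The step drawn here, read from left to right, is a 1,3-dipolar cycloaddition of a sulfine (a thiocarbonyl oxide) to an alkyne. In the sulfine, C7 carries its two methyl groups and is drawn with a double bond to S4. S4 bears a formal positive charge and is bonded to O5, which bears a formal negative charge. The chain of C7, S4 and O5 is the three-atom part of the step, and neither S4 nor O5 carries a further group. In the alkyne, C2 and C8 are joined by a triple bond, and each of them carries one substituent: the methyl group on C2 and the aryl ring on C8. That ring has its chlorine atom meta to the ring carbon bonded to C8. No hydrogen sits directly on C7, C2 or C8.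

Two bonds form. C7-C2 joins the carbon of the sulfine to the methyl-bearing carbon of the alkyne, and O5-C8 joins the oxygen of the sulfine to the aryl-bearing carbon of the alkyne. C7-S4 drops to a single bond. C2-C8, a triple bond in the alkyne, is drawn as a double bond in the product. S4-O5 is drawn as a single bond on both sides of the arrow. Every atom of the two reactants stays in the product, which is drawn neutral, with the formal charges on S4 and O5 gone. The product holds a five-membered ring, running C7, S4, O5, C8, C2 and back to C7. In that ring C7 is a saturated carbon with its two methyl groups, bonded to S4 and C2. S4 stands between C7 and O5. C8 keeps the aryl ring and stands next to O5, and C2 keeps its methyl group and stands next to C7. At the saddle point the reacting atoms C7, S4, O5, C8 and C2 form a ring of five atoms.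

Counted from the complex of the two partners, the energies are electronic, at B3LYP-D3(BJ)/def2-SVP in the gas phase; how far a bond has come is measured by the share made of its change in Wiberg bond order from end to end of the path. The step has a barrier of 26.7 kcal/mol and a reaction energy of -44.2 kcal/mol. The saddle point has C7-C2 at 2.16 Å (bond order 0.38) and O5-C8 at 2.28 Å (bond order 0.23). The 405 steps of its class, computed alike, have a median of 30% for how far the two forming bonds have come at the saddle point, and eight of ten lie between 28% and 31%; here it is 30% on the mean: this step lies at that median. Halved at the median of their reaction energies, -57.5 kcal/mol, these steps show a median of 29% at the saddle points of the more downhill half and of 30% in the other half: within a point of each other: in this class the two halves do not part; this step is of the less downhill half. Three classes computed alike, in the order of their median reaction energies, each with that median and with the median of how far the bonds have come at its saddle points: this step's own class, 405 steps: -57.5 kcal/mol, 30%; 37 steps of the kind a transfer of two hydrogens from formic acid to an imine, drawn as one step: -17.3 kcal/mol, 50%; 67 steps of the kind a [1,7]-sigmatropic hydrogen shift: -3.7 kcal/mol, 49%. Eight of ten or more of the steps of this step's class keep within 2 points of its median; allow for as much on a next step of the class. A basis as small as def2-SVP describes oxidised sulfur poorly. With the geometries unchanged, a better level, ωB97M-V/def2-TZVP, gives this step a barrier of 33.1 kcal/mol and a reaction energy of -38.2 kcal/mol. At ωB97M-V/def2-TZVP the median reaction energy for this step's class would be about -50 kcal/mol in place of -57.5 kcal/mol.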